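I start with what sits on the reacting atoms. I take the cyclopropyl member as my model: `C1CC1[N+:5](=[CH2:2])[O-:8].N#CC[CH:6]=[CH2:7]>>N#CC[C@@H:6]1[CH2:2][N:5](C2CC2)[O:8][CH2:7]1`. The nitrone `[CH2:2]=[N+:5]([O-:8])C1CC1` has N5 bonded to C2 and O8. C2 is a bare methylene end. O8 carries the formal negative charge and N5 the formal positive charge. The cyclopropyl group sits directly on N5. In the partner `[CH2:7]=[CH:6]CC#N`, C7 is a terminal methylene end and C6 carries a methylene group that bears the cyano group.

Now the bonds. C2-C6 forms. O8-C7 forms. C2-N5 drops to a single bond, and C6-C7 drops to a single bond. The reacting atoms make a ring of five atoms at the transition state. All of this is common to the five members.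

What differs is the group on N5, itself a reacting atom. The others are ethyl in `[CH2:2]=[N+:5]([O-:8])CC`, phenyl in `[CH2:2]=[N+:5]([O-:8])c1ccccc1`, (methoxycarbonyl)methyl in `[CH2:2]=[N+:5]([O-:8])CC(=O)OC` and allyl in `C=CC[N+:5](=[CH2:2])[O-:8]`. I sort them by the atom bonded to N5. Cyclopropyl and phenyl both put a ring carbon there, of a three-membered and a six-membered ring. The other three put a methylene there. Ethyl continues with a methyl group, (methoxycarbonyl)methyl with the ester group, allyl with a carbon-carbon double bond.

What would one expect from the drawings alone? The forecaster reasoned that phenyl would conjugate with the dipole and lose that stabilisation at the transition state. It expected that member to have the highest barrier. The forecaster thought that the inductive pull of the ester would weaken the dipole as a donor and put that member above the plain alkyl groups. The allyl group should pull only mildly and land just above ethyl. Ethyl should be the unperturbed reference, lowest of all. The forecaster argued that the bent bonds of cyclopropyl would give a touch of ground-state stabilisation and place it just after ethyl.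

Time for energies. Energies are given in electronic energy at ωB97M-V/def2-TZVP//B3LYP-D3(BJ)/def2-SVP in the gas phase, unless something else is named, and a barrier is counted from the separated molecules.

I take the barriers now. The blind forecast that the barriers would rise in the order the ethyl member, the cyclopropyl member, the allyl member, the (methoxycarbonyl)methyl member and the phenyl member does not hold: in rising order of the barrier in electronic energy above the separated molecules at ωB97M-V/def2-TZVP//B3LYP-D3(BJ)/def2-SVP in the gas phase: the phenyl member, 7.8 kcal/mol; the (methoxycarbonyl)methyl member, 10.5 kcal/mol; the allyl member, 11.8 kcal/mol, and the ethyl member, 12.0 kcal/mol, and the cyclopropyl member, 12.3 kcal/mol, about the same. Across the series that makes a range of 4.5 kcal/mol between the lowest and the highest value of the barrier in electronic energy above the separated molecules at ωB97M-V/def2-TZVP//B3LYP-D3(BJ)/def2-SVP in the gas phase in the series.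

Next I try one other quantity, the reaction energy. In rising order of the reaction energy in electronic energy between the separate, relaxed molecules of the two sides at ωB97M-V/def2-TZVP//B3LYP-D3(BJ)/def2-SVP in the gas phase: the phenyl member, -39.4 kcal/mol; the (methoxycarbonyl)methyl member, -37.0 kcal/mol; the allyl member, -34.0 kcal/mol, and the cyclopropyl member, -34.0 kcal/mol, and the ethyl member, -33.7 kcal/mol, about the same.

Does the reaction energy go along with the barrier here?

Among the five members, in every pair that differs in both, the lower barrier in electronic energy above the separated molecules at ωB97M-V/def2-TZVP//B3LYP-D3(BJ)/def2-SVP in the gas phase goes with the lower reaction energy between the separate, relaxed molecules of the two sides.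

Now I turn to the saddle points themselves. One convention comes with them: the charges are IAO charges and the bond orders are of Wiberg's kind, in the IAO basis, at B3LYP-D3(BJ)/def2-SVP.

I begin with the forming bonds. For O8-C7, in rising order of the length of O8-C7 at the transition state: the allyl member, 2.07 Å, and the ethyl member, 2.08 Å, and the cyclopropyl member, 2.09 Å, and the (methoxycarbonyl)methyl member, 2.10 Å, about the same; the phenyl member, 2.15 Å. For C2-C6, the optimised structures have C2-C6 measuring 2.10 Å at the transition state of the cyclopropyl member, C2-C6 measuring 2.14 Å at the transition state of the ethyl member and C2-C6 measuring 2.18 Å at the transition state of the phenyl member. The remaining pair has C2-C6 measuring 2.12 Å at the transition state of the (methoxycarbonyl)methyl member and C2-C6 measuring 2.17 Å at the transition state of the allyl member.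

I look at one atom of the partner as well. C6 carries -0.17 e on C6 at the transition state of the cyclopropyl member, -0.18 e on C6 at the transition state of the ethyl member and -0.16 e on C6 at the transition state of the phenyl member. The remaining pair has -0.17 e on C6 at the transition state of the (methoxycarbonyl)methyl member and -0.18 e on C6 at the transition state of the allyl member.

Where does each saddle point sit along its path? The transition state of the cyclopropyl member is central, the transition state of the ethyl member is central and the transition state of the (methoxycarbonyl)methyl member is central. For the last two, the transition state of the phenyl member is early, and the transition state of the allyl member is early.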